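On seeing the structures, the forecaster thought of a dipole adding across a triple bond in a single event. The drawn reaction is `C=CC[N+:6](=[CH2:9])[O-:5].FC(F)(F)[C:4]#[CH:7]>>C=CC[N:6]1[CH2:9][CH:7]=[C:4](C(F)(F)F)[O:5]1`. Partner A is `C=CC[N+:6](=[CH2:9])[O-:5]`, which bears O5, N6 and C9, and partner B is `[CH:7]#[C:4]C(F)(F)F`, which bears C4 and C7. Read off the drawing, two new bonds are needed: C9-C7 forms, and O5-C4 forms. They close a ring of five atoms in the product `C=CCN1CC=C(C(F)(F)F)O1`, with the allyl group still on the nitrogen and the trifluoromethyl group on the ring carbon next to oxygen.

The forecaster reasoned that the trifluoromethyl group pulls electrons out of the triple bond. The filled orbital of the dipole should then interact mainly with the empty orbital of the alkyne. The forecaster mistakenly pictured the largest weight of that filled orbital on the methylene carbon, though in a nitrone that weight lies on the oxygen, and it reasoned that the empty orbital would weigh most on the terminal carbon of the alkyne. The carbon-carbon contact was therefore expected to be the shorter of the two at the saddle point, and the oxygen-carbon contact was expected to be the longer. For the barrier, the forecaster argued that the alkyne should be made reactive by its substituent. The forecaster judged that the dipole, with only hydrogens on its carbon end, would be easy to approach. Against this, the forecaster assumed that bending a linear alkyne would cost some energy. Both forming bonds were expected to remain long against their final values, with the alkyne only partly bent, so the forecaster concluded that the transition state would be early.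

The optimised saddle point is taken up by its geometry, where the reacting atoms form a ring of five atoms and the path runs in one stage. The carbon-carbon contact appears as C9-C7 measuring 2.24 Å at the transition state, to be set beside C9-C7 measuring 1.51 Å at the product end of the path. The blind forecast of 2.15 Å for C9-C7 at the transition state was 0.09 Å too short, which counts as a hit. On the oxygen side the structure has O5-C4 measuring 2.12 Å, and the finished ring has O5-C4 measuring 1.36 Å at the product end of the path. For this second distance, the blind forecast of 2.40 Å for O5-C4 at the transition state was 0.28 Å too long. The guess that the carbon-carbon contact would be the shorter of the two did not hold.

How much bonding stands behind these distances is a question of bond orders. A word on definitions: charges are IAO charges and bond orders are Wiberg bond orders in the IAO basis, at B3LYP-D3(BJ)/def2-SVP. In these terms the bond order of C9-C7 at the transition state, 0.32, and that of O5-C4, 0.29, are about the same. The bonds already present in the two partners are described by a bond order of 1.43 for C9-N6 at the transition state, a bond order of 2.52 for C7-C4 and a bond order of 1.25 for N6-O5. The calculation also assigns a synchronicity of 0.92 at the transition state. Counted as progress, on average the two forming bonds stand at 28% of their change in bond order at the transition state. As to where the saddle point lies on the path, the blind forecast that the transition state would be early holds: the transition state is early.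

The flow of electrons between the partners is the next question. Among the frontier orbitals, the gap from the HOMO of partner A to the LUMO of partner B at B3LYP-D3(BJ)/def2-SVP, 5.8 eV, is smaller than the gap from the HOMO of partner B to the LUMO of partner A at B3LYP-D3(BJ)/def2-SVP, 8.2 eV. At the saddle point itself, partner A has given up 0.11 e of charge at the transition state.

The energies remain, and their convention comes once: what follows is electronic energy at ωB97M-V/def2-TZVP on geometries from B3LYP-D3(BJ)/def2-SVP in the gas phase wherever nothing else is named, with each barrier counted from the complex of the two partners. The ring closure comes with a -52.9 kcal/mol reaction energy in electronic energy between the minima at the two ends of the path at ωB97M-V/def2-TZVP//B3LYP-D3(BJ)/def2-SVP in the gas phase. A continuum changes the picture as follows: going from the gas phase to the SMD (solvation model based on density) continuum model of toluene at B3LYP-D3(BJ)/def2-SVP, in electronic energy, moves the barrier, counted from the separated molecules, by 0.4 kcal/mol, which counts as about the same. Two other functionals on the same geometries give a barrier in electronic energy above the complex of the two partners at M06-2X/6-31G(d)//B3LYP-D3(BJ)/def2-SVP in the gas phase that comes to 9.8 kcal/mol and a barrier in electronic energy above the complex of the two partners at ωB97X-D/def2-TZVP//B3LYP-D3(BJ)/def2-SVP in the gas phase that comes to 12.2 kcal/mol. The reference treatment yields a barrier in electronic energy above the complex of the two partners at ωB97M-V/def2-TZVP//B3LYP-D3(BJ)/def2-SVP in the gas phase that comes to 10.9 kcal/mol. The blind forecast of 12.0 kcal/mol for the barrier in electronic energy above the complex of the two partners at ωB97M-V/def2-TZVP//B3LYP-D3(BJ)/def2-SVP in the gas phase was 1.1 kcal/mol too high, which counts as a hit.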